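The bonds to be made in `CS[C:3](C)=[CH2:2].C[C:4](=[O:7])[O:10][OH:6]>>CS[C@:3]1(C)[CH2:2][O:6]1.C[C:4]([OH:7])=[O:10]` are C2-O6, C3-O6 and H6-O7, and the bonds to be broken are O6-H6 and O6-O10. The step drawn here, read from left to right, is an epoxidation of an alkene by a peracid (the Prilezhaev reaction). The alkene `CS[C:3](C)=[CH2:2]` has its double bond between C2 and C3. C2 is a methylene end, bearing two hydrogens. C3 is the substituted end: it bears a methyl group and a methylthio group, whose sulfur is bonded directly to C3, and it carries no hydrogen. The peracid `C[C:4](=[O:7])[O:10][OH:6]` is peracetic acid. Its C4 bears a methyl group, a doubly bonded oxygen, O7, and a singly bonded oxygen, O10. O10 is joined by a single bond to O6, and O6 carries H6 as the hydrogen of the peroxy unit. O6 is the oxygen that is transferred to the alkene: its bonds to O10 and H6 break, and new bonds to C2 and C3 form. H6 moves to O7, the carbonyl oxygen of the same molecule. In the acid fragment, O10-C4 rises to a double bond and C4-O7 drops to a single bond, so the two oxygens on C4 exchange their carbonyl and hydroxyl roles. In the alkene fragment, C2-C3 drops to a single bond. New in the product `CS[C@:3]1(C)[CH2:2][O:6]1` is the three-membered ring of C2, C3 and O6, an epoxide whose C3 bears the methyl and methylthio groups and whose C2 bears two hydrogens; the other product is acetic acid, `CC(=O)O`. Both barriers are electronic energies in the gas phase, counted from the separated molecules, on geometries from B3LYP-D3(BJ)/def2-SVP. This step's barrier is 23.6 kcal/mol at M06-2X/def2-TZVP and 20.6 kcal/mol at ωB97M-V/def2-TZVP: it moves by -3.0 kcal/mol. In its class, 149 steps computed alike, the same change comes to -3.9 kcal/mol in the median and to between -4.4 kcal/mol and -3.1 kcal/mol in eight of ten: this step lies over the upper end of that span. Add the class's median to a barrier at M06-2X/def2-TZVP: in eight of ten or more of these steps the sum lay within 0.8 kcal/mol of the barrier at ωB97M-V/def2-TZVP; on a next step of the class allow for as much. For this step the sum is 19.7 kcal/mol and the barrier at ωB97M-V/def2-TZVP 20.6 kcal/mol: 0.9 kcal/mol apart, outside the allowance.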